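`C=C/[CH:9]=[N+:4](/C)[O-:7].NC(=O)[CH:1]=[CH2:2]>>C=C[C@H:9]1[N:4](C)[O:7][CH2:2][C@H:1]1C(N)=O`

`C/[CH:9]=[N+:4](/C)[O-:7].NC(=O)[CH:1]=[CH2:2]>>C[C@@H:9]1[N:4](C)[O:7][CH2:2][C@@H:1]1C(N)=O`

As drawn, from left to right, either reaction is a 1,3-dipolar cycloaddition of a nitrone to an alkene.

The single change between the two structures is the group on C9: a vinyl group in the vinyl member, a methyl group in the methyl member. C9 is a reacting atom, so the changed group sits directly on an atom that takes up a new bond. Everything else is shared. Each nitrone is a chain of three atoms, C9, N4 and O7, with C9 double-bonded to N4, a formal positive charge on N4, a formal negative charge on O7, a methyl group on N4 and one hydrogen on C9. The partner in both is acrylamide: C1 carries the carbamoyl group and one hydrogen, and C2 is the methylene end of the double bond. Two bonds form, C9-C1 and O7-C2. C9-N4 drops to a single bond, and C1-C2 drops to a single bond. The formal charges are gone in the products. Each product is a saturated ring of five atoms, running O7, N4, C9, C1, C2. On that ring, N4 keeps its methyl group, C1 its carbamoyl group and C9 its vinyl or methyl group, and the vinyl group's double bond stays as drawn.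

Which barrier is the lower is said only for gaps over 1.0 kcal/mol; both media are asked on one set of geometries, optimised in the gas phase; the two barriers have one kind of zero: the separated molecules; all barriers here are electronic energies from one level, B3LYP-D3(BJ)/def2-SVP.

In the gas phase the barrier is 9.0 kcal/mol for the vinyl member and 7.4 kcal/mol for the methyl member: the two lie 1.6 kcal/mol apart, and the methyl member has the lower barrier.

In a conductor-like polarizable continuum model of toluene one finds a barrier of 10.7 kcal/mol for the vinyl member and of 9.5 kcal/mol for the methyl member; the gap is 1.2 kcal/mol, and the lower barrier is the methyl member's.

Between the gas phase and the conductor-like model of toluene the two barriers move by +1.7 kcal/mol (the vinyl member) and +2.1 kcal/mol (the methyl member); the gap, the methyl member's barrier less the vinyl member's, goes from -1.6 kcal/mol to -1.2 kcal/mol: a move of 0.4 kcal/mol.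

With 161 pairs of 208 reactions of this class counted, a gap moves by 0.2 kcal/mol in the median where a barrier moves by 1.5 kcal/mol (sizes alone), and by 0.5 kcal/mol or less in eight pairs of ten; among the 97 pairs with a called gap in the gas phase the order is the same in the conductor-like model of toluene for 87, the other way round for none and too close to call for 10; the count holds this pair too.

With a further pair of the class in view, the gap in the gas phase stands for the gap in the conductor-like model of toluene, give or take 0.5 kcal/mol in eight cases of ten; a single barrier is another matter: its median move, 1.5 kcal/mol, is at least twice the gap's, 0.2 kcal/mol; these numbers leave aside how near the continuum model comes to the truth.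

Worked on this pair: a move of 0.4 kcal/mol, within the 0.5 kcal/mol that eight of ten keep; the methyl member has the lower barrier in the gas phase and in the conductor-like model of toluene alike: the order holds.

How often such an estimate holds was counted on some computed cases of the class; for further cases it may hold less often.

Each member's transition state is the exo one; the endo paths are not compared here.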